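Bonds to make and break, by atom label, straight from the drawing: `O=c1o[cH:2][cH:4][cH:1][c:8]1F.FC(F)[C:9]#[CH:7]>>O=C1O[C@@H:2]2[CH:4]=[CH:1][C@@:8]1(F)[C:9](C(F)F)=[CH:7]2`. As drawn, from left to right, this step is a Diels-Alder reaction of a 2-pyrone with an alkyne. New bonds: C8-C9 and C2-C7, two of them, each joining a pyrone carbon to an alkyne carbon. Breaking bonds: none as drawn, with the changes elsewhere being changes of bond multiplicity. C1-C4 rises to a double bond. C8-C1 drops to a single bond, and C4-C2 drops to a single bond. C9-C7 is a triple bond in the alkyne and a double bond in the product.

Now the molecules. The pyrone is a six-membered ring of five carbons and one oxygen, with a carbonyl carbon between that ring oxygen and C8. C2 and C8 face each other across this ring, two atoms apart along either path. C8 carries fluorine; C2 carries hydrogen and the ring oxygen. The alkyne is a three-carbon chain with C7 at its terminal end, carrying hydrogen, and C9 carrying the difluoromethyl group. The product is one bridged bicyclic lactone. C2 and C8 are its bridgeheads, both drawn with defined configuration, and three bridges of two atoms link them: C4 and C1, the ring oxygen and carbonyl carbon, C7 and C9.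

Throughout this class two molecules become one; both reaction energies are differences between the separate, relaxed molecules of the two sides, product side less reactant side; energies, geometries and harmonic frequencies alike come from B3LYP-D3(BJ)/def2-SVP, gas phase; 298.15 K, every species an ideal gas at 1 atm. A correction of +17.7 kcal/mol leads from this step's reaction energy of -42.2 kcal/mol in electronic energy to -24.5 kcal/mol in free energy. By itself the entropy term is +15.0 kcal/mol: of two molecules' translation and rotation only one molecule's is left in the product; zero-point energy and thermal enthalpy make up the other +2.7 kcal/mol of the correction. Over all 22,021 computed steps in which two molecules become one, whatever their class, none larger than 28 non-hydrogen atoms, around a median of +18.1 kcal/mol, four in five of the corrections lie from +16.1 kcal/mol to +19.7 kcal/mol; a step of an unknown class can go by this: add 18.1 kcal/mol to its electronic reaction energy, give or take 2.0 kcal/mol. That margin comes from the classes counted, most of them cycloadditions, and does not hold for every class: many steps that join two molecules add only about 15 kcal/mol. +18.1 kcal/mol is the median correction of 389 counted steps of this one class; four in five of them lie from +16.6 kcal/mol to +18.9 kcal/mol; this step's own correction lies inside that range. On a further step of the class the estimate of the reaction energy in free energy is its electronic reaction energy plus 18.1 kcal/mol, give or take 1.5 kcal/mol (how far that range reaches from its median); the two margins come from how far the corrections scatter; the error of the level itself is in neither. For this step the count of molecules alone leads to -24.1 kcal/mol, the calculation to -24.5 kcal/mol: a gap of 0.4 kcal/mol, inside the count's margin of 2.0 kcal/mol. By the class's median, -42.2 kcal/mol plus 18.1 kcal/mol, the estimate for this step is -24.1 kcal/mol: a gap of 0.4 kcal/mol to the computed -24.5 kcal/mol, inside the class's margin of 1.5 kcal/mol; the two estimates are equally close.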